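`O=c1o[cH:8][cH:7][cH:2][cH:9]1.CC/[CH:3]=[CH:4]/C=O`

The ring has its ring oxygen on C8 and its carbonyl carbon on C9, and the four ring carbons C8, C7, C2 and C9 make up one unbroken run with C8 and C9 at its ends. The open-chain partner has an ethyl group on C3 and a formyl group on C4, and its double bond joins C3 to C4. The step as drawn is `O=c1o[cH:8][cH:7][cH:2][cH:9]1.CC/[CH:3]=[CH:4]/C=O>>CC[C@H:3]1[C@@H:9]2C(=O)O[C@@H:8]([CH:7]=[CH:2]2)[C@@H:4]1C=O`.

The step drawn here, read from left to right, is a Diels-Alder reaction of a 2-pyrone with an alkene.

Two bonds form, C9-C3 and C8-C4. C2-C7 rises to a double bond, while C9-C2, C7-C8 and C3-C4 each drop to a single bond. In the transition state on this path, the formyl group is s-trans to the reacting C3-C4 double bond.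

The forecaster judged both partners to be electron-poor. It reasoned that mismatched frontier orbitals would give a sluggish step. It also thought that the delocalization of the ring would have to be broken. The forecaster argued that the s-trans formyl group would push the barrier up slightly. For the overall energy, the forecaster reasoned that trading two pi bonds for two sigma bonds would release energy. It thought that the lost delocalization and the cost of forming the bicyclic lactone would cancel part of that gain.

The setting, unless another is named: electronic energy, ωB97M-V/def2-TZVP//B3LYP-D3(BJ)/def2-SVP, the gas phase, with a barrier measured from the separated molecules. The calculation finds a barrier that comes to 20.5 kcal/mol in electronic energy above the separated molecules at ωB97M-V/def2-TZVP//B3LYP-D3(BJ)/def2-SVP in the gas phase. The blind forecast of 26.0 kcal/mol for the barrier in electronic energy above the separated molecules at ωB97M-V/def2-TZVP//B3LYP-D3(BJ)/def2-SVP in the gas phase was 5.5 kcal/mol too high.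

This saddle point can be quoted in several kinds of energy. With zero-point energy counted, the step has a barrier that comes to 21.9 kcal/mol in electronic energy with zero-point energy above the separated molecules at ωB97M-V/def2-TZVP//B3LYP-D3(BJ)/def2-SVP in the gas phase. The enthalpy of activation is the enthalpy of the saddle point minus that of the separated molecules. Here the step has a barrier that comes to 21.2 kcal/mol in enthalpy above the separated molecules at ωB97M-V/def2-TZVP//B3LYP-D3(BJ)/def2-SVP in the gas phase. Free energy then gives a barrier that comes to 35.3 kcal/mol in free energy (harmonic, 1 atm) above the separated molecules at ωB97M-V/def2-TZVP//B3LYP-D3(BJ)/def2-SVP in the gas phase. With the treatment of low modes changed, the figure becomes a barrier that comes to 35.9 kcal/mol in free energy (low modes after Grimme, 1 atm) above the separated molecules at ωB97M-V/def2-TZVP//B3LYP-D3(BJ)/def2-SVP in the gas phase. A change of standard state leads to a barrier that comes to 33.4 kcal/mol in free energy (harmonic, 1 M) above the separated molecules at ωB97M-V/def2-TZVP//B3LYP-D3(BJ)/def2-SVP in the gas phase. The same standard state with the low-mode treatment leads to a barrier that comes to 34.0 kcal/mol in free energy (low modes after Grimme, 1 M) above the separated molecules at ωB97M-V/def2-TZVP//B3LYP-D3(BJ)/def2-SVP in the gas phase.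

The level of theory is the next thing to vary: one set of structures, the saddle point and the minima on both sides as optimised at B3LYP-D3(BJ)/def2-SVP, gives a barrier in electronic energy above the separated molecules in the gas phase of 16.8 kcal/mol at B3LYP-D3(BJ)/def2-SVP, 27.5 kcal/mol at B3LYP/6-31G(d), 16.7 kcal/mol at PBE0-D3(BJ)/def2-TZVP, 19.6 kcal/mol at ωB97X-D/def2-SVP and 20.5 kcal/mol at ωB97M-V/def2-TZVP.

Continuum solvent comes in last. Going from the gas phase to the SMD (solvation model based on density) continuum model of toluene at B3LYP-D3(BJ)/def2-SVP, in electronic energy, moves the barrier, counted from the separated molecules, by 0.9 kcal/mol: the two values count as about the same. Going from the gas phase to the SMD (solvation model based on density) continuum model of acetonitrile at B3LYP-D3(BJ)/def2-SVP, in electronic energy, moves the barrier, counted from the separated molecules, by 0.6 kcal/mol: the two values count as about the same.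

The path ends with a -18.9 kcal/mol reaction energy in electronic energy between the minima at the two ends of the path at ωB97M-V/def2-TZVP//B3LYP-D3(BJ)/def2-SVP in the gas phase. The step also shows a -26.0 kcal/mol reaction energy in electronic energy between the separate, relaxed molecules of the two sides at ωB97M-V/def2-TZVP//B3LYP-D3(BJ)/def2-SVP in the gas phase. The blind forecast of -14.0 kcal/mol for the reaction energy in electronic energy between the separate, relaxed molecules of the two sides at ωB97M-V/def2-TZVP//B3LYP-D3(BJ)/def2-SVP in the gas phase was 12.0 kcal/mol too high.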